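The hydrogen member: `O=c1o[cH:3][cH:9][cH:5][c:1]1C(F)(F)F.[CH:7]#[CH:6]>>O=C1O[C@H:3]2[CH:9]=[CH:5][C@:1]1(C(F)(F)F)[CH:7]=[CH:6]2`. The 2-thienyl member: `O=c1o[cH:3][cH:9][cH:5][c:1]1C(F)(F)F.c1csc([C:7]#[CH:6])c1>>O=C1O[C@H:3]2[CH:9]=[CH:5][C@:1]1(C(F)(F)F)[C:7](c1cccs1)=[CH:6]2`.

Taken from left to right as drawn, each of the two reactions is a Diels-Alder reaction of a 2-pyrone with an alkyne.

One change between the two: the hydrogen atom on C7 in the hydrogen member is a 2-thienyl group in the 2-thienyl member. The left-hand side of each reaction holds the same pyrone, with its trifluoromethyl group on C1, and an alkyne, C7-C6. That alkyne is ethyne in the hydrogen member and a terminal alkyne bearing the 2-thienyl group in the 2-thienyl member.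

The right-hand side of each reaction is one molecule, a bicyclic lactone with a ring of six carbons. That carbocycle runs through C1, C5, C9, C3, C6 and C7, and the lactone unit bridges C1 and C3. Two bonds are new: C1-C7 forms and C3-C6 forms. No pair of atoms bonded on the left-hand side is parted on the right-hand side; the changes among those bonds are in their multiplicity. C1-C5 drops to a single bond, and C9-C3 drops to a single bond. C5-C9 rises to a double bond. C7-C6 drops from a triple bond to a double bond.

The 2-thienyl group sits directly on an atom whose bonds change, C7, on both sides. On the left-hand side C7 carries the triple bond to C6. On the right-hand side C7 carries the double bond to C6 and the new bond to C1, the carbon bearing the trifluoromethyl group.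

Which member has the lower, that is the more negative, reaction energy is said only for differences above 1.0 kcal/mol; the reaction energies compared are electronic ones, for the gas phase; at neither level is a structure relaxed again: reactants and products stand as optimised at B3LYP-D3(BJ)/def2-SVP; right-hand side less left-hand side, taken between the separate, relaxed molecules of the two sides: that is either member's reaction energy.

The hydrogen member's reaction energy at B3LYP/def2-SVP amounts to -31.8 kcal/mol, the 2-thienyl member's to -23.8 kcal/mol; the hydrogen member's reaction energy is the lower of the two, by 8.0 kcal/mol.

The hydrogen member has a reaction energy of -38.8 kcal/mol at B3LYP-D3(BJ)/def2-SVP, the 2-thienyl member one of -34.7 kcal/mol, so that the hydrogen member lies 4.1 kcal/mol lower.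

Subtracting the hydrogen member's reaction energy from the 2-thienyl member's gives the energy of a formal exchange: the 2-thienyl member's reaction forwards, the hydrogen member's backwards.

The hydrogen member's reaction energy shifts by -7.0 kcal/mol between B3LYP/def2-SVP and B3LYP-D3(BJ)/def2-SVP; the 2-thienyl member's shifts by -10.9 kcal/mol; the difference was +8.0 kcal/mol and becomes +4.1 kcal/mol: a change of 3.9 kcal/mol.

For this class the count runs over 550 pairs, which draw on 320 reactions: one reaction energy shifts by 8.9 kcal/mol and a pair's difference by 1.2 kcal/mol (median sizes); in eight pairs out of ten the difference changes by 2.3 kcal/mol at most; a lower member can be named at B3LYP/def2-SVP in 433 pairs: at B3LYP-D3(BJ)/def2-SVP the same member is lower in 377, the other in 4, and the call is too close in 52; this pair is one of the pairs counted for the class.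

On a further pair from this class, no correction is applied: the difference at B3LYP/def2-SVP is taken over at B3LYP-D3(BJ)/def2-SVP, and eight times out of ten that misses by 2.3 kcal/mol or less; the ranking is kept in 377 of 433 ranked pairs; for a single reaction energy the median shift is 8.9 kcal/mol: at least twice a difference's 1.2 kcal/mol; what is measured is the change of level, not the error of either level.

Carried over unchanged, this pair's difference would be off by 3.9 kcal/mol, outside the 2.3 kcal/mol allowed; the ranking is the same both times: the hydrogen member lies lower at B3LYP/def2-SVP and at B3LYP-D3(BJ)/def2-SVP.

How often such an estimate holds was counted on some computed cases of the class; for further cases it may hold less often.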